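The forecaster thought at once of the driving force on seeing `C[C:9](=[NH:8])[O:2][CH2:5]/[CH:3]=[CH:4]/c1cccc(C#N)c1>>C[C:9]([NH:8][C@H:4](c1cccc(C#N)c1)[CH:3]=[CH2:5])=[O:2]`, expecting the amide to be the stable end of the step. The step drawn here, read from left to right, is a [3,3]-sigmatropic rearrangement of an allylic imidate to an amide (the Overman type).

Let us go round the drawing slowly. On the left, C9 carries a methyl group, a double bond to N8 and a single bond to O2. O2 is joined to the methylene carbon C5, C5 is joined to C3, and C3 has a double bond to C4. C4 bears a benzene ring with a cyano group in the meta position. On the right, N8 sits on C4, and C3 and C5 share the double bond at the end of the chain. So N8-C4 forms and O2-C5 breaks. C5-C3 rises to a double bond and C3-C4 drops to a single bond. C9-O2 rises to a double bond and N8-C9 drops to a single bond.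

With that drawing in mind, we can follow the rest of the forecaster's thinking. The forecaster reasoned that the conjugation of the ring on C4 with the alkene would be lost on the way to the product, so the barrier should go up somewhat. The forecaster assumed that the cyano group would withdraw electrons mildly, and it reasoned that this should add a further increase. From these two points the forecaster inferred a figure for the barrier. The forecaster judged the carbon-oxygen bond next to the allylic carbon relatively weak and polarised. It expected that bond to be clearly stretched at the saddle point, and it expected the forming nitrogen-carbon bond to be still long. The forecaster concluded that the transition state should be central.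

Now we turn to the calculation and take the shape of the path. The optimised saddle point has a single imaginary frequency of 452i cm-1. The path runs in one stage. At the saddle point O2, C5, C3, C4, N8 and C9 form a ring of six atoms, a chair, lying roughly as in the chair form of cyclohexane.

How high does that saddle point stand? For the energies we keep one convention: unless something else is named, an energy here is an electronic energy at ωB97M-V/def2-TZVP on geometries from B3LYP-D3(BJ)/def2-SVP in the gas phase and a barrier is counted from the reactant at its lowest located minimum. Level after level on the same structures (the saddle point and the minima on both sides, from B3LYP-D3(BJ)/def2-SVP), the barrier in electronic energy above the reactant at its lowest located minimum in the gas phase reads 37.4 kcal/mol at B3LYP-D3(BJ)/def2-SVP, 35.8 kcal/mol at B3LYP-D3(BJ)/def2-TZVP, 39.2 kcal/mol at PBE0-D3(BJ)/def2-TZVP, 43.6 kcal/mol at ωB97X-D/def2-SVP and 41.5 kcal/mol at ωB97M-V/def2-TZVP. The blind forecast of 29.0 kcal/mol for the barrier in electronic energy above the reactant at its lowest located minimum at ωB97M-V/def2-TZVP//B3LYP-D3(BJ)/def2-SVP in the gas phase lies 12.5 kcal/mol under the calculated value. We look to the other end of the step as well, where we find a reaction energy that comes to -14.0 kcal/mol between the reactant and the product, each at its lowest located minimum, in electronic energy at ωB97M-V/def2-TZVP//B3LYP-D3(BJ)/def2-SVP in the gas phase.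

With the heights on the board, we go to the geometry and take the breaking bond. The calculation starts from O2-C5 at 1.44 Å at the reactant end of the path and arrives at O2-C5 at 1.97 Å at the transition state. The forecast of 1.95 Å for O2-C5 is 0.02 Å shorter than the calculated value and counts as a hit. For the forming bond we read from the other side, with N8-C4 at 1.47 Å at the product end of the path and N8-C4 at 2.15 Å at the transition state. The forecast of 2.25 Å for N8-C4 is 0.10 Å longer than the calculated value and counts as a hit.

Lengths give us one view of the saddle point, and bond orders give another. For those we fix our terms: by bond order is meant the Wiberg bond order in the IAO basis, by charge the IAO charge, at B3LYP-D3(BJ)/def2-SVP. We find N8-C4 with a bond order of 0.33 at the transition state and O2-C5 with a bond order of 0.37. Around the imidate carbon we see C9-O2 with a bond order of 1.38 and N8-C9 with a bond order of 1.51. Along the three carbons we see C5-C3 with a bond order of 1.45 and C3-C4 with a bond order of 1.42. Now for the motion of the atoms: of the stretching of the two forming and breaking bonds in the imaginary mode, N8-C4 makes up 44%, and of the stretching of the two forming and breaking bonds in the imaginary mode, O2-C5 makes up 56%.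

How far has each bond come on its way to the product? N8-C4 has covered 34% of the way to its product bond order at the transition state, and O2-C5 has covered 59% of the way to its product bond order. The two forming and breaking bonds have made 47% of their change in bond order on average. The blind forecast that the transition state would be central holds: the saddle point is central.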